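Two bonds have to break in `C[C:5]1(C)[C:9](C(=O)C(F)(F)F)=[CH:8][CH2:1][S:4]1(=O)=O>>C[C:5](C)=[C:9](C(=O)C(F)(F)F)[CH:8]=[CH2:1].O=[S:4]=O`: C5-S4 and C1-S4. Nothing new is joined; what remains is a change among the carbons left behind. C5-C9 rises to a double bond, C8-C1 rises to a double bond, and C9-C8 drops to a single bond.

What has to be known about the starting material? It is a five-membered ring of one sulfur and four carbons. C5 bears the two methyl groups, C9 bears the trifluoroacetyl group, and C1 is the methylene end. S4 carries two oxygens and leaves with them as sulfur dioxide.

As drawn, from left to right, this step is a cheletropic loss of sulfur dioxide from a 3-sulfolene to a diene.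

A sceptic stops here and asks what a quoted barrier actually refers to, because one saddle point can carry several correct numbers. How high is it? Does the height stay put when the energies are recomputed on the same geometries? Does a surrounding continuum move it? And where does the step end?

The terms have to be settled before any of that. The setting, unless another is named: electronic energy, ωB97M-V/def2-TZVP//B3LYP-D3(BJ)/def2-SVP, the gas phase, with a barrier measured from the reactant at its lowest located minimum.

For the climb from the ring to the saddle point, the calculation gives a barrier of 37.8 kcal/mol at ωB97M-V/def2-TZVP//B3LYP-D3(BJ)/def2-SVP in the gas phase, in electronic energy, above the reactant at its lowest located minimum.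

That value belongs to one method, so what happens when the geometries stay and the method changes? With the saddle point and the minima on both sides kept as optimised at B3LYP-D3(BJ)/def2-SVP, the barrier in electronic energy above the reactant at its lowest located minimum in the gas phase comes to 23.8 kcal/mol at B3LYP-D3(BJ)/def2-SVP, 34.0 kcal/mol at ωB97X-D/6-311+G(d,p), 37.8 kcal/mol at ωB97X-D/def2-TZVP and 37.8 kcal/mol at ωB97M-V/def2-TZVP.

How large is each move against the method that produced the geometries? In the first comparison, from B3LYP-D3(BJ)/def2-SVP to ωB97X-D/6-311+G(d,p)//B3LYP-D3(BJ)/def2-SVP the barrier, counted from the reactant at its lowest located minimum, rises by 10.2 kcal/mol; both barriers are in electronic energy in the gas phase. In the second, from B3LYP-D3(BJ)/def2-SVP to ωB97X-D/def2-TZVP//B3LYP-D3(BJ)/def2-SVP the barrier, counted from the reactant at its lowest located minimum, rises by 14.0 kcal/mol; both barriers are in electronic energy in the gas phase.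

Now the surroundings: does a continuum change the answer, and does the choice of continuum model? Four treatments have to be checked. In the first, at B3LYP-D3(BJ)/def2-SVP, in electronic energy, a conductor-like polarizable continuum model of acetonitrile in place of the gas phase raises the barrier, counted from the reactant at its lowest located minimum, by 1.6 kcal/mol. In the second, at B3LYP-D3(BJ)/def2-SVP, in electronic energy, the SMD (solvation model based on density) continuum model of acetonitrile in place of the gas phase raises the barrier, counted from the reactant at its lowest located minimum, by 1.4 kcal/mol.

Two cases remain. In the third, at B3LYP-D3(BJ)/def2-SVP, in electronic energy, a conductor-like polarizable continuum model of toluene in place of the gas phase moves the barrier, counted from the reactant at its lowest located minimum, by 0.9 kcal/mol: the two values count as about the same. In the fourth, at B3LYP-D3(BJ)/def2-SVP, in electronic energy, the SMD (solvation model based on density) continuum model of toluene in place of the gas phase moves the barrier, counted from the reactant at its lowest located minimum, by 0.5 kcal/mol: the two values count as about the same.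

That leaves the end of the path, with the diene and sulfur dioxide as separate products. The step has a reaction energy of 3.0 kcal/mol at B3LYP-D3(BJ)/def2-SVP in the gas phase, in electronic energy, between the minima at the two ends of the path. It also has a reaction energy of 14.8 kcal/mol at ωB97M-V/def2-TZVP//B3LYP-D3(BJ)/def2-SVP in the gas phase, in electronic energy, between the minima at the two ends of the path.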